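`C/[CH:9]=[CH:2]/[CH2:3][SiH2:5]c1ccc([N+](=O)[O-])cc1>>C[C@H:9]([CH:2]=[CH2:3])[SiH2:5]c1ccc([N+](=O)[O-])cc1`

`CC[SiH2:5][CH2:3]/[CH:2]=[CH:9]/C>>CC[SiH2:5][C@H:9](C)[CH:2]=[CH2:3]`

As drawn, from left to right, either reaction is a 1,3-silyl shift of an allylsilane.

One change between the two structures: the group on Si5, a 4-nitrophenyl ring in the 4-nitrophenyl member and an ethyl chain in the ethyl member. All the other atoms are shared. Each reactant has a four-carbon chain on silicon: a methyl group on C9, a double bond between C9 and C2, then the methylene C3, which carries Si5. Si5 also holds two hydrogens and the varied group.

Both reactions, same bond changes: Si5-C9 forms and Si5-C3 breaks. C2-C9 drops to a single bond, and C3-C2 rises to a double bond.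

Note where the varied group sits: directly on Si5, the atom that trades one carbon partner for another. In the 4-nitrophenyl member, a ring carbon is bonded to Si5 and the nitro group is further off, on the opposite ring carbon. In the ethyl member, the chain's methylene is bonded to Si5.

Products: in each, C9 is a stereocentre bearing Si5, its methyl group, a hydrogen and a vinyl group made of C2 and C3, with C3 as the methylene end. Si5 keeps its two hydrogens and the varied group.

The numbers compared are electronic energies at B3LYP-D3(BJ)/def2-SVP; gaps of 1.0 kcal/mol or less are left uncalled; one set of geometries, from the gas phase, serves both media; a barrier means, for both members, the height above the reactant at its lowest located minimum.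

The barriers in the gas phase are 48.8 kcal/mol for the 4-nitrophenyl member and 52.4 kcal/mol for the ethyl member: the 4-nitrophenyl member has the lower one, by 3.6 kcal/mol.

In a conductor-like polarizable continuum model of toluene one finds a barrier of 48.5 kcal/mol for the 4-nitrophenyl member and of 51.9 kcal/mol for the ethyl member: the two lie 3.4 kcal/mol apart, and the 4-nitrophenyl member has the lower barrier.

The barriers move by -0.3 kcal/mol for the 4-nitrophenyl member and by -0.5 kcal/mol for the ethyl member between the gas phase and the conductor-like model of toluene; the gap between the two, counted as the ethyl member's barrier less the 4-nitrophenyl member's, changes from +3.6 kcal/mol to +3.4 kcal/mol, by 0.2 kcal/mol.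

Over 245 counted pairs, made of 186 reactions of this class, by size, the median move is 0.6 kcal/mol for a barrier and 0.2 kcal/mol for a gap, and eight gaps of ten move by 0.5 kcal/mol or less; where the gap is called in the gas phase, in 158 pairs, the order holds in the conductor-like model of toluene in 154, turns in none and is too close to call in 4; the count holds this pair too.

For a further pair of this class, carry the gap over from the gas phase to the conductor-like model of toluene unchanged and allow 0.5 kcal/mol, which covers eight cases of ten; the barriers themselves move at least twice as far: 0.6 kcal/mol in the median against 0.2 kcal/mol; these numbers are on the change of medium alone, not on how true the continuum model is.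

The gap of this pair moves by 0.2 kcal/mol, which lies within the 0.5 kcal/mol of eight in ten; the order of the two holds, with the 4-nitrophenyl member the lower in the gas phase as in the conductor-like model of toluene.

How often such an estimate holds was counted on some computed cases of the class; for further cases it may hold less often.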